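Three bonds have to change in `C[C:6]#[CH:9].N#CCO[BH:3]OCC#N>>C[C:6](=[CH2:9])[B:3](OCC#N)OCC#N`: C6-B3 forms, C9-H3 forms, and B3-H3 breaks. The step drawn here, read from left to right, is a hydroboration of an alkyne by a free monomeric borane, boron and hydrogen adding to one side over four centres. Read the left side atom by atom. C6 and C9 are the two carbon atoms of the triple bond. C6 carries the methyl group, and C9 is the terminal carbon, with a hydrogen of its own that stays on it. B3 carries H3 and two oxygen atoms, and each oxygen leads on through a methylene group to a cyano group. Those two arms stand on B3 on both sides of the arrow, and neither cyano group has a bond that is made or broken. On the right side, B3 is bonded to C6, which still holds the methyl group, and the former H3 is bonded to C9, which now carries two hydrogens. C6-C9 is drawn double there, where the left side draws it triple. B3 and H3 thus end on neighbouring carbons: the boron on the carbon with the methyl group, the hydrogen on the terminal one.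

The drawing leaves open the place of the transition state, the height of the barrier and the order in which the bonds change. The path can now be followed from the reactant end. Unless something else is named, an energy here is an electronic energy at B3LYP-D3(BJ)/def2-SVP in the gas phase and a barrier is counted from the complex of the two partners. Bond orders are Wiberg bond orders in the IAO basis. The path has a single stage. In the calculation, the atoms to watch are C6, B3, C9 and H3: the point at 3% of the stretch of the path in which the bonds change has an electronic energy at B3LYP-D3(BJ)/def2-SVP in the gas phase of 16.8 kcal/mol above the complex of the two partners, with 2.44 Å for C6-B3 (bond order 0.14), 2.38 Å for C9-H3 (0.00), 1.20 Å for B3-H3 (0.92).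

Where does the transition state lie on this stretch? 53% of the stretch of the path in which the bonds change lies before the transition state. And how far have the three bonds come by then? The three forming and breaking bonds have made 34% of their change in bond order at the transition state, on average: by that measure (under 40% early, over 60% late) it is early; where it lies on the way, in per cent of the stretch, is another measure. How high does the transition state stand? The climb to it comes out as a barrier of 29.9 kcal/mol above the complex of the two partners, in electronic energy at B3LYP-D3(BJ)/def2-SVP in the gas phase. Next to it stands a barrier of 30.6 kcal/mol above the complex of the two partners, in electronic energy at ωB97M-V/def2-TZVP//B3LYP-D3(BJ)/def2-SVP in the gas phase.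

Do C6-B3 and C9-H3 change together, or one after the other? Along the path C9-H3 lags behind C6-B3. C6-B3 has made half of its change by 49% of the stretch of the path in which the bonds change, and C9-H3 has made half of its change by 67% of that stretch. And the bond that breaks? B3-H3 has made half of its change by 64% of that stretch.

Look again at H3, and at its distances to B3 and C9: the point at 74% of the stretch of the path in which the bonds change has an electronic energy at B3LYP-D3(BJ)/def2-SVP in the gas phase of 15.6 kcal/mol above the complex of the two partners, with 1.57 Å for C6-B3 (bond order 0.84), 1.19 Å for C9-H3 (0.65), 1.49 Å for B3-H3 (0.26). The path goes on beyond the point at 74% of that stretch: the energy there is still 56.8 kcal/mol above the minimum at the product end of the path. The step comes with a reaction energy that comes to -41.2 kcal/mol between the minima at the two ends of the path, in electronic energy at B3LYP-D3(BJ)/def2-SVP in the gas phase.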